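`[Au+:4]<-1(<-[P:1](C(C)(C)C)(C(C)(C)C)C)<-[C:3](#[C:5]1c1cc(ccc1[NH2:2])-c1nnn(C[C@@H]2[C@H](O)[C@@H]([C@@H](O)[C@@H](O2)OC)O)c1)C`

My organic partner is an aryl alkyne, held side-on by Au4 through C3 and C5. Here is the step, from the gold alkyne complex of an aniline that carries a triazole and a sugar: `[Au+:4]<-1(<-[P:1](C(C)(C)C)(C(C)(C)C)C)<-[C:3](#[C:5]1c1cc(ccc1[NH2:2])-c1nnn(C[C@@H]2[C@H](O)[C@@H]([C@@H](O)[C@@H](O2)OC)O)c1)C>>[Au:4](<-[P:1](C(C)(C)C)(C)C(C)(C)C)[C:5]1=[C:3](C)[NH2+:2]c2c1cc(cc2)-c1cn(nn1)C[C@@H]1[C@@H]([C@@H]([C@H]([C@H](OC)O1)O)O)O`. I read the metal first. The ligands of Au4 at the start include di-tert-butylmethylphosphine. Now the alkyne. C3 carries a methyl group, and C5 carries the aryl ring. N2 is an amino group on the ring carbon beside the one holding C5. The same aryl ring carries a triazole, and a methylene joins that triazole to a sugar with a methoxy group. The step is the attack of an ortho heteroatom on an aryl alkyne bound to gold. In the drawing C3-N2 forms while Au4-C3 breaks. The complex holds a single positive charge in all, and no counterion was included. The energies and structures were produced by a neural network potential, OrbMol v2. In my end structure, C5, C3 and N2 all sit in a new ring fused to the aryl ring, and Au4 holds C5 and the phosphine. I follow N2, C3, C5 and Au4 through the step.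

The forecaster was given the structures, the type of step, the method and a remark on the start, but no number. The forecaster reasoned that the strongly donating phosphine pushed electron density into gold, which left the bound alkyne only moderately electrophilic but stabilised the vinyl gold to come. It took the methyl on C3 as a help in holding positive charge there, at the price of slight crowding, and it saw C5 becoming the firm sigma partner of gold as the metal slipped away from C3. It judged the aniline nitrogen a poor nucleophile, with its lone pair shared with the ring and the triazole withdrawing a little more, and it noted that the endo ring closure had to bend a rigid framework, which pointed to a moderate barrier. It weighed the new carbon-nitrogen bond and the strong gold-carbon bond against charge left on a nonaromatic ammonium nitrogen with nothing around to relieve it, and it settled on mild exothermicity. It placed the saddle point roughly central to slightly early.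

Now I turn to the calculation. OrbMol v2 imitates ωB97M-V/def2-TZVPD; a small network trained at this level on similar steps corrected its electronic energies. Zero-point energy is left out of the electronic energies. The zero is the first minimum, with gas-phase electronic energy, unless noted. The step costs a 14.5 kcal/mol barrier in electronic energy. One starting conformer underlies the barrier. For the barrier in electronic energy the forecast stood at 14.0 kcal/mol, 0.5 kcal/mol too low. I also note 19.7 kcal/mol in electronic energy for the reverse step. Where does the step land? The second minimum sits 5.2 kcal/mol below the first in electronic energy. On the end minus the start in electronic energy the forecaster gave -4.0 kcal/mol, which is 1.2 kcal/mol too high. What about free energy? I find 14.6 kcal/mol as the free energy of activation at 298 K and one atmosphere (Grimme's treatment of low modes). The free energy of the step at 298 K comes to -1.2 kcal/mol. The correction enters the electronic energy only, and the thermal terms are the potential's own. How far apart are the attacking atoms? At the transition state C3-N2 is 2.32 Å, at the end 1.52 Å. The guess for C3-N2 in the transition structure, 2.00 Å, came out 0.32 Å too short. How far has gold left C3? Au4-C3 is 2.29 Å at the start, 2.84 Å in the transition structure and 3.10 Å at the end. The guess for Au4-C3 in the transition structure, 2.70 Å, proved 0.14 Å too short. What does gold do at C5? Au4-C5 goes from 2.28 Å at the start to 2.11 Å at the transition state and to 2.06 Å at the end. What about the alkyne carbons themselves? C5-C3 stands at 1.26 Å at the saddle point, against 1.23 Å at the start and 1.33 Å at the end. How does the metal swing? The angle Au4-C5-C3 moves from 75° at the start to 113° at the transition state and to 130° at the end. And the line through gold? At the transition state the angle P1-Au4-C5 is 168°, at the end 174°.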